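Which groups stand on or next to the reacting atoms of `COC(=O)c1ccc([C@H:9]([CH:2]=[CH2:4])[O:7][C:5]#[N:3])cc1>>COC(=O)c1ccc(/[CH:9]=[CH:2]/[CH2:4][N:3]=[C:5]=[O:7])cc1`? C9 bears one hydrogen, the oxygen O7, the vinyl carbon C2 and a benzene ring, and it is a stereocentre as drawn. The benzene ring carries a methyl ester group para to C9, and the atoms of that ester keep all their bonds.

The step drawn here, read from left to right, is a [3,3]-sigmatropic rearrangement of an allylic cyanate or thiocyanate to an isocyanate or isothiocyanate.

How are the reacting atoms linked in the reactant? They form an open chain that runs N3, C5, O7, C9, C2, C4. N3 is joined to C5 by a triple bond, and C2 to C4 by a double bond. The links C5-O7, O7-C9 and C9-C2 are single bonds. C2 bears one hydrogen, and C4 is a methylene end. N3 and C4, the two ends of the chain, share no bond in the reactant.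

Which bonds are made and broken? N3-C4 forms and O7-C9 breaks. At the saddle point the reacting atoms form a ring of six atoms.

Which bonds keep their atoms and change their order as drawn? C5-O7 rises to a double bond, and so does C9-C2. C2-C4 drops to a single bond, and N3-C5 drops from a triple to a double bond.

What is new in the product `COC(=O)c1ccc(/[CH:9]=[CH:2]/[CH2:4][N:3]=[C:5]=[O:7])cc1`? The methylene C4 now bears an isocyanate group through N3. C9 keeps its hydrogen and the benzene ring, but it is no longer a stereocentre: it belongs to an alkene drawn trans.

Barriers from the reactant at its lowest located minimum, in electronic energy, in the gas phase, on geometries optimised at B3LYP-D3(BJ)/def2-SVP. From B3LYP/def2-SVP to B3LYP-D3(BJ)/def2-SVP this step's barrier goes from 11.0 kcal/mol to 9.7 kcal/mol: by -1.3 kcal/mol. The class's own record, 165 steps computed alike: a median move of -1.8 kcal/mol, eight of ten from -2.7 kcal/mol to -0.8 kcal/mol: this step lies inside that span. What to allow for on a next step of this class computed alike: 1.0 kcal/mol around the barrier at B3LYP/def2-SVP with the class's median added, as in eight of ten or more of these steps. On this step itself 11.0 kcal/mol with the median added gives 9.2 kcal/mol, 0.5 kcal/mol from the 9.7 kcal/mol at B3LYP-D3(BJ)/def2-SVP: within that allowance.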